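`C/[N:3]=[CH:5]/[CH:1]=[CH:2]\[O:4][C:9](=O)c1c(F)c(F)c(F)c(F)c1F`

The bond that has to be made is N3-C9 and the bond that has to be broken is O4-C9, as drawn in `C/[N:3]=[CH:5]/[CH:1]=[CH:2]\[O:4][C:9](=O)c1c(F)c(F)c(F)c(F)c1F>>C[N:3](/[CH:5]=[CH:1]\[CH:2]=[O:4])[C:9](=O)c1c(F)c(F)c(F)c(F)c1F`. As drawn, from left to right, this step is a 1,5-shift of an acyl group from oxygen to nitrogen. The reactant `C/[N:3]=[CH:5]/[CH:1]=[CH:2]\[O:4][C:9](=O)c1c(F)c(F)c(F)c(F)c1F` has a backbone of five atoms in the order N3, C5, C1, C2, O4. N3 carries a methyl group and is doubly bonded to C5, which makes this end of the chain an imine. C5 bears one hydrogen and is joined by a single bond to C1. C1 and C2 each bear one hydrogen and share a carbon-carbon double bond, on which C5 and O4 stand cis as drawn. Across the double bond between N3 and C5, the methyl group and C1 stand trans as drawn. O4 is singly bonded to both C2 and C9, which makes this end of the chain an enol ester. C9 is a carbonyl carbon and also carries a pentafluorophenyl ring, a six-membered carbon ring with a fluorine on each of its five remaining positions. The carbonyl oxygen on C9 and this ring are untouched in the step. Four backbone bonds change in the same step: N3-C5 drops to a single bond, C5-C1 rises to a double bond, C1-C2 drops to a single bond, and C2-O4 rises to a double bond. In the product `C[N:3](/[CH:5]=[CH:1]\[CH:2]=[O:4])[C:9](=O)c1c(F)c(F)c(F)c(F)c1F`, N3 bears the methyl group, C5 and C9, which makes it an amide nitrogen; C2 bears one hydrogen and is an aldehyde carbon with O4 as its oxygen; and N3 and C2 stand cis on the new double bond between C5 and C1 as drawn. On geometries from B3LYP-D3(BJ)/def2-SVP throughout: electronic energies in the gas phase, with barriers from the reactant at its lowest located minimum. 14.4 kcal/mol at B3LYP/def2-SVP, 9.7 kcal/mol at B3LYP-D3(BJ)/def2-SVP: this step's barrier moves by -4.7 kcal/mol between the two. Eight of ten of the 96 steps of its class computed alike show a move between -4.8 kcal/mol and -0.6 kcal/mol, with a median of -2.5 kcal/mol: this step lies inside that span. Add the class's median to a barrier at B3LYP/def2-SVP: in eight of ten or more of these steps the sum lay within 2.3 kcal/mol of the barrier at B3LYP-D3(BJ)/def2-SVP; on a next step of the class allow for as much. On this step itself 14.4 kcal/mol with the median added gives 11.9 kcal/mol, 2.2 kcal/mol from the 9.7 kcal/mol at B3LYP-D3(BJ)/def2-SVP: within that allowance; taken as it is, the barrier at B3LYP/def2-SVP misses that at B3LYP-D3(BJ)/def2-SVP by 4.7 kcal/mol; this step is one of the 96 steps counted.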